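I start with what sits on the reacting atoms in this drawing: `[CH:7]#[N+:9][CH2-:3].CS(=O)(=O)[C:2](C)=[CH2:8]>>CS(=O)(=O)[C@@:2]1(C)[CH:7]=[N:9][CH2:3][CH2:8]1`. The step drawn here, read from left to right, is a 1,3-dipolar cycloaddition of a nitrile ylide to an alkene. The ylide, `[CH:7]#[N+:9][CH2-:3]`, is a chain of three heavy atoms. C7 at one end carries a single hydrogen and a triple bond to N9, N9 holds the formal plus charge, and C3 at the other end is a methylene carbon with the formal minus charge. The alkene, `[CH2:8]=[C:2](C)S(C)(=O)=O`, has two different ends. C8 is a plain methylene end with two hydrogens. C2 carries a methyl group and a methylsulfonyl group, attached through sulfur, and has no hydrogen. The product side is one molecule, `C[C@:2]1(S(C)(=O)=O)[CH:7]=[N:9][CH2:3][CH2:8]1`, a five-membered ring of four carbons and one nitrogen. Two new bonds close it: C7-C2 forms, joining the ylide's hydrogen-bearing end to the substituted alkene carbon, and C3-C8 forms, joining the two methylene carbons. The double bond C2-C8 drops to a single bond. The ylide's triple bond appears as a carbon-nitrogen double bond in the ring, and the formal charges are gone. C2 now bears four different groups and is drawn with one definite configuration. Electronic energies in the gas phase are used throughout; each reaction energy is taken between the separate, relaxed molecules of the two sides; the two levels differ in how the energy is computed, not in the structures: the geometries are those of B3LYP-D3(BJ)/def2-SVP. At B3LYP-D3(BJ)/def2-SVP this step's reaction energy is -73.6 kcal/mol; at ωB97M-V/def2-TZVP it is -77.6 kcal/mol, a shift of -4.0 kcal/mol. In this class, with 262 steps counted, shifts run from -7.9 kcal/mol to -5.8 kcal/mol in eight cases of ten, with a median of -6.6 kcal/mol; this step, one of those counted, lies over that span. For a further step in this class, the estimate of the reaction energy at ωB97M-V/def2-TZVP is the value at B3LYP-D3(BJ)/def2-SVP less 6.6 kcal/mol, usually to within 1.3 kcal/mol, as far as that span reaches from the median; such a margin covers the move from one level to the other and says nothing of the error left at the second. This step by the rule: -73.6 kcal/mol less 6.6 kcal/mol comes to -80.2 kcal/mol, against -77.6 kcal/mol at ωB97M-V/def2-TZVP, a gap of 2.6 kcal/mol, outside the margin.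

How often such an estimate holds was counted on some computed cases of the class; for further cases it may hold less often.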